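Look at the two reactions as drawn before you ask about any energy. The methyl member is `C[C:3]1=[CH:4][CH:2]=[CH:1]C1.C[N:7]=[O:6]>>C[C@:3]12C[C@H:1]([CH:2]=[CH:4]1)[O:6][N:7]2C`, and the cyano member is `N#C[C:3]1=[CH:4][CH:2]=[CH:1]C1.C[N:7]=[O:6]>>C[N:7]1[C@:3]2(C#N)C[C@@H:1]([CH:2]=[CH:4]2)[O:6]1`. In each, a five-membered ring with two double bonds meets `C[N:7]=[O:6]`. Two new bonds are needed: C3-N7 forms and C1-O6 forms. Where does the varied group sit? It sits directly on C3, an atom that gains a bond. C1, at the other end of the four-carbon chain, carries only hydrogen in both members. The nitrogen N7 bears a methyl group in both cases, and nothing in that partner is altered.

What does the swap do to the barrier? How does each forming bond look at the transition state? Where does the step end? A word on conventions: unless something else is named, an energy here is an electronic energy at ωB97M-V/def2-TZVP on geometries from B3LYP-D3(BJ)/def2-SVP in the gas phase, and a barrier is counted from the separated molecules. Now the answer on the barrier: from the methyl member to the cyano member the barrier in electronic energy above the separated molecules at ωB97M-V/def2-TZVP//B3LYP-D3(BJ)/def2-SVP in the gas phase goes up by 1.5 kcal/mol, from 21.6 kcal/mol to 23.1 kcal/mol.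

Turn to the transition states. In both members the reacting atoms form a ring of six atoms, and the shape is exo. The group stands on C3. The bond to ask about at once is C3-N7. In the optimised structures, C3-N7 at the transition state of the methyl member, 1.84 Å, and that bond at the transition state of the cyano member, 1.83 Å, are about the same. What about the bond at the unsubstituted carbon? For that one, C1-O6 at the transition state of the cyano member, 2.12 Å, is shorter than that bond at the transition state of the methyl member, 2.29 Å.

How far has each bond come? You need a definition here: bond orders are Wiberg bond orders in the IAO basis, at B3LYP-D3(BJ)/def2-SVP. Within the methyl member, C3-N7 is further along than C1-O6 at the transition state of the methyl member, and on average the two forming bonds stand at 46% of their change in bond order at the transition state of the methyl member. For the other member, at the transition state of the cyano member, C3-N7 is further along than C1-O6, and on average the two forming bonds stand at 51% of their change in bond order at the transition state of the cyano member. As for position along the path, the transition state is central in both members. How evenly do the bonds change? The calculation finds that the synchronicity at the transition state of the cyano member, 0.81, is larger than that at the transition state of the methyl member, 0.71.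

Where does the step end? On the product side, the reaction energy in electronic energy between the separate, relaxed molecules of the two sides at ωB97M-V/def2-TZVP//B3LYP-D3(BJ)/def2-SVP in the gas phase for the cyano member, -11.8 kcal/mol, is higher than that for the methyl member, -19.8 kcal/mol.

You can also take the barriers at the level of the geometries themselves, where the barrier in electronic energy above the separated molecules at B3LYP-D3(BJ)/def2-SVP in the gas phase for the cyano member, 16.9 kcal/mol, is higher than that for the methyl member, 13.1 kcal/mol.

And the length of the forming bond to oxygen at the transition state, set beside the barrier?

In this pair the lower barrier in electronic energy above the separated molecules at ωB97M-V/def2-TZVP//B3LYP-D3(BJ)/def2-SVP in the gas phase goes with the longer C1-O6 distance at the transition state.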